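`N#CC[C@H:8]1[CH2:1][C:6](c2ccccc2)=[N:4]1>>N#CC/[CH:8]=[N:4]/[C:6](c1ccccc1)=[CH2:1]`

`FC(F)(F)O[C@H:8]1[CH2:1][C:6](c2ccccc2)=[N:4]1>>FC(F)(F)O/[CH:8]=[N:4]/[C:6](c1ccccc1)=[CH2:1]`

One class holds both reactions shown: taken from left to right as drawn, either one is a four-electron ring opening of a 1-azetine.

The single change between the two structures is the group on C8: a cyanomethyl group in the cyanomethyl member, a trifluoromethoxy group in the trifluoromethoxy member. The cyanomethyl group is joined to C8 through its methylene carbon, which carries the cyano group. The trifluoromethoxy group is joined to C8 through its oxygen, which carries the trifluoromethyl group.

The left-hand side of each reaction is a four-membered ring with one nitrogen in it. Going round that ring, the atoms are C1, C6, N4 and C8. C6 carries a phenyl ring and is double-bonded to N4, C1 is a methylene carbon between C6 and C8, and C8 also holds one hydrogen. The right-hand side of each reaction is an open chain, with the atoms in the row C1, C6, N4, C8.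

C1-C8 breaks, and the ring is gone. C1-C6 rises to a double bond, and C1 is a terminal methylene carbon on the right-hand side. N4-C8 rises to a double bond. C6-N4 drops to a single bond.

On both sides the changed group stands directly on C8, an atom whose bonds change. On the left-hand side C8 is a ring carbon bonded to C1 and N4. On the right-hand side C8 is the end of the row opposite C1, double-bonded to N4.

The structures of reactants and products were optimised once, at B3LYP-D3(BJ)/def2-SVP, and both levels use them; for both members the reaction energy is taken between the reactant and the product, each at its lowest located minimum, right-hand side less left-hand side; lower means more negative or less positive, and a lower member is named only where the two differ by more than 1.0 kcal/mol; only the level changes; the reaction energies stay electronic and in the gas phase.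

At B3LYP/def2-SVP the reaction energy of the cyanomethyl member is -1.0 kcal/mol and that of the trifluoromethoxy member -5.7 kcal/mol: the trifluoromethoxy member is lower in reaction energy by 4.7 kcal/mol.

At B3LYP-D3(BJ)/def2-SVP the cyanomethyl member shows a reaction energy of -1.1 kcal/mol, the trifluoromethoxy member one of -6.8 kcal/mol: the trifluoromethoxy member is lower in reaction energy by 5.7 kcal/mol.

The difference, the trifluoromethoxy member's reaction energy less the cyanomethyl member's, is what a formal exchange would cost or give: the trifluoromethoxy member's reaction forwards together with the cyanomethyl member's backwards.

Between B3LYP/def2-SVP and B3LYP-D3(BJ)/def2-SVP the shifts in reaction energy are -0.1 kcal/mol for the cyanomethyl member, -1.1 kcal/mol for the trifluoromethoxy member; the difference between the two changes by 1.0 kcal/mol, from -4.7 kcal/mol to -5.7 kcal/mol.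

The count for this class covers 399 pairs built from 336 reactions: this change of level shifts a reaction energy by 1.0 kcal/mol and the difference within a pair by 0.3 kcal/mol, median sizes; in eight pairs out of ten the difference changes by at most 0.7 kcal/mol; a lower member can be named at B3LYP/def2-SVP in 312 pairs: at B3LYP-D3(BJ)/def2-SVP the same member is lower in 297, the other in 1, and the call is too close in 14; this pair was itself counted.

Given a further pair from this class, take the difference at B3LYP-D3(BJ)/def2-SVP to be its value at B3LYP/def2-SVP: within 0.7 kcal/mol of that value eight times out of ten; in 297 of the 312 ranked pairs the lower member stays the same; single reaction energies are shifted at least twice as much, 1.0 kcal/mol against 0.3 kcal/mol in the median; the accuracy of either level is not what these counts test.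

This pair: a change of 1.0 kcal/mol in the difference, outside the 0.7 kcal/mol that covers eight pairs in ten; the ranking is the same both times: the trifluoromethoxy member lies lower at B3LYP/def2-SVP and at B3LYP-D3(BJ)/def2-SVP.

How often such an estimate holds was counted on some computed cases of the class; for further cases it may hold less often.

On the same geometries the more reliable ωB97M-V/def2-TZVP gives reaction energies of +2.8 kcal/mol for the cyanomethyl member and -1.8 kcal/mol for the trifluoromethoxy member. In electronic energy the step for the cyanomethyl member is therefore uphill, not downhill.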